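`C[C:4]#[N+:6][S-:9].CC(C)(C)[C:1]#[CH:5]>>CC(C)(C)[c:1]1[c:4](C)[n:6][s:9][cH:5]1`

`Brc1ccc([C:4]#[N+:6][S-:9])cc1.CC(C)(C)[C:1]#[CH:5]>>CC(C)(C)[c:1]1[c:4](-c2ccc(Br)cc2)[n:6][s:9][cH:5]1`

The two reactions shown share their class: either one, taken from left to right as drawn, is a 1,3-dipolar cycloaddition of a nitrile sulfide to an alkyne.

The single change between the two structures is the group on C4: a methyl group in the methyl member, a 4-bromophenyl group in the 4-bromophenyl member. The left-hand side of each reaction holds two molecules. One is the nitrile sulfide, an open chain of C4, N6 and S9, with a triple bond between C4 and N6, a formal positive charge on N6 and a formal negative charge on S9. The other, the same alkyne in both members, has a triple bond between C1 and C5, with a tert-butyl group on C1 and a hydrogen on C5. The right-hand side of each reaction holds one molecule, a five-membered ring that runs C1, C4, N6, S9, C5 and carries no formal charges. Two bonds form, C4-C1 and S9-C5, and they close this ring. The triple bonds between C4 and N6 and between C1 and C5 have no counterpart on the right-hand side, where both pairs of atoms are joined by ring bonds. On both sides of the reaction, the changed group sits directly on C4, an atom whose bonds change. In the 4-bromophenyl member, the bromine stands further off, on the benzene ring carbon opposite the one bonded to C4.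

In the solvent model no structure is relaxed again: reactants and products stand as optimised in the gas phase; right-hand side less left-hand side, taken between the separate, relaxed molecules of the two sides: that is either member's reaction energy; what is compared throughout is the electronic reaction energy at B3LYP-D3(BJ)/def2-SVP; which member has the lower, that is the more negative, reaction energy is said only for differences above 1.0 kcal/mol. The methyl member's reaction energy in the gas phase amounts to -76.7 kcal/mol, the 4-bromophenyl member's to -73.9 kcal/mol; the methyl member's reaction energy is the lower of the two, by 2.8 kcal/mol. The reaction energies in a conductor-like polarizable continuum model of toluene are -73.9 kcal/mol (the methyl member) and -72.5 kcal/mol (the 4-bromophenyl member): the methyl member is lower in reaction energy by 1.4 kcal/mol. On paper, the 4-bromophenyl member's reaction forwards and the methyl member's backwards add up to an exchange, whose energy is the 4-bromophenyl member's reaction energy less the methyl member's. As the medium changes, the methyl member's reaction energy shifts by +2.8 kcal/mol, the 4-bromophenyl member's by +1.4 kcal/mol; the difference between the two changes by 1.4 kcal/mol, from +2.8 kcal/mol to +1.4 kcal/mol. The count for this class covers 363 pairs built from 281 reactions: one reaction energy shifts by 1.8 kcal/mol and a pair's difference by 0.2 kcal/mol (median sizes); in eight pairs out of ten the difference changes by 0.6 kcal/mol at most; a lower member is named in the gas phase in 186 pairs; in the conductor-like model of toluene that member stays lower in 176, gives way in none, and the call is too close in 10; this pair was itself counted. In the case of one more pair from this class, the difference in the gas phase is kept as the estimate in the conductor-like model of toluene, with 0.6 kcal/mol either way covering eight cases out of ten; in 176 of the 186 ranked pairs the lower member stays the same; the 0.2 kcal/mol of a difference compares with 1.8 kcal/mol for a reaction energy on its own: at least double; agreement between the two settings is counted; the accuracy of the continuum model is a separate matter. This pair: a change of 1.4 kcal/mol in the difference, outside the 0.6 kcal/mol that covers eight pairs in ten; in the gas phase as in the conductor-like model of toluene, the lower reaction energy belongs to the methyl member.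

How often such an estimate holds was counted on some computed cases of the class; for further cases it may hold less often.

On the same geometries the more reliable ωB97M-V/def2-TZVP gives gas-phase reaction energies of -81.8 kcal/mol for the methyl member and -81.9 kcal/mol for the 4-bromophenyl member. By those values the two reaction energies are too close to rank. In toluene, by the same solvent shifts as above, they become -79.0 kcal/mol for the methyl member and -80.5 kcal/mol for the 4-bromophenyl member, so there the 4-bromophenyl member has the lower reaction energy, the reverse of the order found above.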